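The step as drawn is `O=[C:3]1[CH2:1][C@:8](c2ccccc2)(C2CC2)[O:6]1>>O=[C:3]=[O:6].c1ccc([C:8](C2CC2)=[CH2:1])cc1`. What I look at is what sits on the ring atoms. C8 carries a phenyl group and a cyclopropyl group and is also bonded to C1 and O6, so it has no hydrogen, it has four different groups around it, and the drawing gives it a defined stereochemistry. Next door, C1 is a plain methylene carbon: two hydrogens, plus its ring neighbours C3 and C8. C3 is the carbonyl carbon, and it bears the one oxygen that stands outside the ring. O6 is the ring oxygen, and it links C3 to C8.

As drawn, from left to right, this step is a loss of carbon dioxide from a beta-lactone ([2+2] cycloreversion to an alkene).

The reactant `O=[C:3]1[CH2:1][C@:8](c2ccccc2)(C2CC2)[O:6]1` has a four-membered ring. Walking round it you meet C3, C1, C8 and O6, and then you are back at C3. On the right-hand side stand two molecules: carbon dioxide, `O=C=O`, and the alkene `C=C(c1ccccc1)C1CC1`.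

Two bonds break in this step, and none is drawn as forming. C1-C3 breaks, which parts the methylene carbon from the carbonyl carbon. C8-O6 breaks, which parts the ring oxygen from the carbon with the two substituents. C1-C8, a single bond in the ring, rises to a double bond, and this is the double bond of the alkene. O6-C3 rises to a double bond as well, so C3 ends up with two double bonds to oxygen: one to O6 and one to the oxygen it already carried.

The phenyl and cyclopropyl groups both stay on C8, and neither of their rings has a bond on the list of changes. In the alkene, C8 holds those two groups and its double bond to C1, and C1 is the methylene end of that double bond, so the stereocentre of the reactant is gone.

The two bonds that break share no atom, and both belong to this one step. How far have they come at the saddle point, and where does that put this step among others of its class?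

At B3LYP-D3(BJ)/def2-SVP in the gas phase: electronic energies, counted from the minimum at the reactant end of the path; a bond's progress is the share made of its change in Wiberg bond order between the path's two ends. 28.3 kcal/mol up to the saddle point, -13.0 kcal/mol from end to end of the path. At the saddle point C1-C3 measures 1.69 Å (bond order 0.68) and C8-O6 measures 2.28 Å (bond order 0.13). The 142 steps of its class, computed alike, have a median of 59% for how far the two breaking bonds have come at the saddle point, and eight of ten lie between 57% and 60%; here it is 56% on the mean: this step lies at the lower edge of that span. These steps split at their median reaction energy, -14.7 kcal/mol: the more downhill half has its saddle points at a median of 59%, the other half at 59%: in this class the two halves do not part clearly; this step is of the less downhill half. Its class beside two others computed alike, in the order of their median reaction energies; each gives that median and the median of how far the bonds have come at the saddle points: a Curtius rearrangement, 165 steps: -47.7 kcal/mol, 35%; this step's class, 142 steps: -14.7 kcal/mol, 59%; a 1,5-shift of an acyl group between the two oxygens of an enol ester of a 1,3-dicarbonyl compound, 73 steps: +0.3 kcal/mol, 50%. Over the steps of this step's class the bond in C1-C3's place is the further along at the saddle point in 0 of every 100, the one in C8-O6's place in 98; in 2 the two are level or no call can be made; in this step C8-O6 is the further along. At the more reliable ωB97M-V/def2-TZVP the median reaction energy for the Curtius rearrangement would be about -56 kcal/mol in place of -47.7 kcal/mol.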